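Question: how does `NNOC=O` break up into `C=O` and `[H]/N=[NH+]\[O-]`, what does the transition state look like, and how high is the barrier?

The forecaster could see the drawn structures, the list of bonds that change, the method and the medium. It could see no energy, no length and no bond order. With labels the step is `O=[CH:7][O:9][NH:6][NH2:1]>>O=[CH2:7].[H]/[N:1]=[NH+:6]\[O-:9]`. Read off the drawing, H1 sits on the terminal nitrogen N1, which is joined to N6. N6 is joined to O9, and O9 carries the formyl carbon C7. The bond C7-H1 forms, N1-H1 breaks and C7-O9 breaks. The carbonyl oxygen stays on C7, which ends in the aldehyde. O9 stays on N6 and is drawn with a negative formal charge in the second product, where N6 is drawn positive.

The forecaster pictured a cyclic fragmentation without an intermediate. It reasoned that the hydrogen would move toward a carbon ready to accept it. It thought that the oxygen bound to nitrogen should be released easily, and that the new double bond between the nitrogens should help as well. Against this, the forecaster argued that the charge separation in the second product and the bending of the chain into a ring would keep the barrier up. For the geometry, the forecaster expected the hydrogen to sit roughly midway between its two partners, with the old bond to N1 stretched and the new bond to C7 still the longer of the two. The forecaster reasoned that the hydrogen shift and the carbon-oxygen cleavage would both be partway through at the saddle point, so it expected a central transition state.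

Now the calculation, geometry before energy. At the saddle point the reacting atoms form a ring of five atoms: N1, H1, C7, O9 and N6. The optimised structure has a C7-H1 distance of 1.37 Å at the transition state, set against a C7-H1 distance of 1.11 Å at the product end of the path. The blind forecast of 1.45 Å for C7-H1 at the transition state came out 0.08 Å too long, which counts as a hit. The bond that gives up the hydrogen starts from an N1-H1 distance of 1.03 Å at the reactant end of the path and reaches an N1-H1 distance of 1.36 Å at the transition state. On this length, the forecast of 1.25 Å for N1-H1 came out 0.11 Å too short, which counts as a hit. The third bond goes from a C7-O9 distance of 1.35 Å at the reactant end of the path to a C7-O9 distance of 1.94 Å at the transition state.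

How far have the bonds come? A word on terms: by bond order is meant the Wiberg bond order in the IAO basis, by charge the IAO charge, at B3LYP-D3(BJ)/def2-SVP. In the computed structure, C7-H1 has covered 53% of the way to its product bond order at the transition state, and N1-H1 has covered 51% of the way to its product bond order. For the cleavage at carbon, C7-O9 has covered 64% of the way to its product bond order. Over the set, the three forming and breaking bonds have made 56% of their change in bond order on average. As to the place of the saddle point, the blind forecast that the transition state would be central holds: the saddle point is central.

Finally the height. The convention is this: what follows is electronic energy at ωB97M-V/def2-TZVP on geometries from B3LYP-D3(BJ)/def2-SVP in the gas phase wherever nothing else is named, with each barrier counted from the minimum at the reactant end of the path. The products lie at a reaction energy of 21.1 kcal/mol in electronic energy between the minima at the two ends of the path at ωB97M-V/def2-TZVP//B3LYP-D3(BJ)/def2-SVP in the gas phase. The climb to the saddle point comes out as a barrier of 70.8 kcal/mol in electronic energy above the minimum at the reactant end of the path at ωB97M-V/def2-TZVP//B3LYP-D3(BJ)/def2-SVP in the gas phase. The blind forecast of 33.0 kcal/mol for the barrier in electronic energy above the minimum at the reactant end of the path at ωB97M-V/def2-TZVP//B3LYP-D3(BJ)/def2-SVP in the gas phase came out 37.8 kcal/mol too low.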